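Student: In what sequence do the bonds change when `C[O:9][C:5](=[O:2])[C:4]1(C)N=[C:6]1C` turns into `CO/C(C)=N/C(C)=C=O`, and how high is the climb?

Tutor: Start with what the drawing shows. The reactant holds a three-membered ring made of C4, C6 and a nitrogen atom. C6 is doubly bonded to that nitrogen and carries a methyl group. C4 is the saturated ring carbon; it carries a methyl group and the ester carbon C5. C5 in turn bears the carbonyl oxygen O2 and the methoxy oxygen O9. With labels the whole change is written `C[O:9][C:5](=[O:2])[C:4]1(C)N=[C:6]1C>>C[O:9]/[C:6](C)=N/[C:4](C)=[C:5]=[O:2]`.

Now compare the two sides. C6-O9 forms. C5-O9 breaks, and C6-C4 breaks, which opens the small ring. The methoxy group has therefore moved from the ester carbon to C6. In the product C4 is doubly bonded to C5, which keeps its double bond to O2. The reacting atoms C4, C5, O9 and C6 make up a ring of four atoms at the transition state.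

What would one guess from the structures alone? A forecaster who saw only these reasoned that the ring's carbon-carbon bond was the weakest link, so it expected C6-C4 to stretch first. The oxygen O9 should then capture C6 once the ring had opened enough. The forecaster thought the departure of O9 from C5 would come along with the making of the ketene. It therefore expected a single transition state with two recognisable stages, opening and then migration. The forecaster judged ring opening costly in itself, but it thought the ester and the nearing oxygen would assist, and its estimate of the climb should be read with that in mind. The transition state should lie around the middle of the bond changes.

Now to the calculation. Two conventions are needed: what follows is electronic energy at B3LYP-D3(BJ)/def2-SVP in the gas phase wherever nothing else is named, with each barrier counted from the minimum at the reactant end of the path, and by bond order is meant the Wiberg bond order in the IAO basis.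

Look at the top of the path and ask where the methoxy oxygen stands between its two carbons, and what the ring bond is doing. 39% into the stretch of the path in which the bonds change, the electronic energy at B3LYP-D3(BJ)/def2-SVP in the gas phase stands at 60.6 kcal/mol above the minimum at the reactant end of the path; C6-O9 is 1.59 Å long (bond order 0.65), C6-C4 is 1.49 Å long (0.84), C5-O9 is 2.05 Å long (0.27). That point is the saddle, and the climb to it is a barrier of 60.6 kcal/mol in electronic energy above the minimum at the reactant end of the path at B3LYP-D3(BJ)/def2-SVP in the gas phase. The second level, on the same geometry, returns a barrier of 60.7 kcal/mol in electronic energy above the minimum at the reactant end of the path at ωB97M-V/def2-TZVP//B3LYP-D3(BJ)/def2-SVP in the gas phase. On the height, the blind forecast of 36.0 kcal/mol for the barrier in electronic energy above the minimum at the reactant end of the path at B3LYP-D3(BJ)/def2-SVP in the gas phase came out 24.6 kcal/mol too low.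

As to where the saddle lies among the bond changes, the blind forecast that the transition state would be central holds: judged by how far the bond changes have come, the transition state is central.

Beyond the saddle the bond to watch is the one inside the small ring. C6-C4 reaches half of its change at 87% of the stretch of the path in which the bonds change. For the two bonds that break, along the path C5-O9 changes before C6-C4. Regarding the ring bond and the new bond to oxygen, the blind forecast that C6-C4 would change before C6-O9 along the path does not hold: along the path C6-C4 lags behind C6-O9.

The forecast that the path would run in two stages holds: the path runs in two stages through a single transition state, with no minimum between them.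

Finally, go to the product end of the stretch and look once more at all three bonds. 99% into the stretch of the path in which the bonds change, the electronic energy at B3LYP-D3(BJ)/def2-SVP in the gas phase stands at 48.2 kcal/mol above the minimum at the reactant end of the path; C6-O9 is 1.34 Å long (bond order 1.14), C6-C4 is 1.95 Å long (0.25), C5-O9 is 2.99 Å long (0.01).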